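Start with the drawing: `C[C:1]1=[N+:7]([O-:6])CCC1.C/[CH:4]=[CH:2]\C(F)(F)F>>C[C@:1]12CCC[N:7]1[O:6][C@H:2](C(F)(F)F)[C@@H:4]2C`. C1 carries a methyl group and sits in a five-membered ring with N7, and N7 carries the oxygen O6. On the alkene, C4 carries a methyl group and C2 carries the trifluoromethyl group. Two new bonds must form, C1-C4 and O6-C2.

The step drawn here, read from left to right, is a 1,3-dipolar cycloaddition of a nitrone to an alkene.

From these structures one would expect the extra groups to push the barrier up. Forming C1-C4 would create a fully substituted carbon and bring the methyl on C1 against the methyl on C4. The trifluoromethyl group should also slow bond formation at C2. The forecaster reasoned that the same group would lower the alkene's empty orbital and give a good orbital match. The forecaster concluded that the costs would count for somewhat more than that match.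

For the overall reaction, the forecaster reasoned that trading two pi bonds for two new sigma bonds and a five-membered ring would release energy. The new quaternary carbon and the neighbouring methyl groups should trim that release, and the new oxygen-carbon bond should add a little back.

Now the height of the climb. Unless something else is named, barriers are counted from the separated molecules and given in electronic energy, in the gas phase, at ωB97M-V/def2-TZVP//B3LYP-D3(BJ)/def2-SVP. The calculation gives a 14.5 kcal/mol barrier at ωB97M-V/def2-TZVP//B3LYP-D3(BJ)/def2-SVP in the gas phase, in electronic energy, above the separated molecules. The blind forecast of 17.5 kcal/mol for the barrier in electronic energy above the separated molecules at ωB97M-V/def2-TZVP//B3LYP-D3(BJ)/def2-SVP in the gas phase lies 3.0 kcal/mol over the calculated value.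

Zero-point energy comes next, with a 16.6 kcal/mol barrier at ωB97M-V/def2-TZVP//B3LYP-D3(BJ)/def2-SVP in the gas phase, in electronic energy with zero-point energy, above the separated molecules. The enthalpy of activation is the heat needed at constant pressure to bring the separated molecules to the saddle point, with their vibrations and thermal motion counted. On that count the step needs a 15.5 kcal/mol barrier at ωB97M-V/def2-TZVP//B3LYP-D3(BJ)/def2-SVP in the gas phase, in enthalpy, above the separated molecules.

Free energy brings a 31.5 kcal/mol barrier at ωB97M-V/def2-TZVP//B3LYP-D3(BJ)/def2-SVP in the gas phase, in free energy (harmonic, 1 atm), above the separated molecules. Put as a shift, the barrier, counted from the separated molecules, rises by 17.0 kcal/mol when free energy (harmonic, 1 atm) takes the place of electronic energy at B3LYP-D3(BJ)/def2-SVP in the gas phase. Swapping the treatment of the low modes gives a 31.4 kcal/mol barrier at ωB97M-V/def2-TZVP//B3LYP-D3(BJ)/def2-SVP in the gas phase, in free energy (low modes after Grimme, 1 atm), above the separated molecules. Changing the standard state gives a 29.6 kcal/mol barrier at ωB97M-V/def2-TZVP//B3LYP-D3(BJ)/def2-SVP in the gas phase, in free energy (harmonic, 1 M), above the separated molecules. Making both changes gives a 29.6 kcal/mol barrier at ωB97M-V/def2-TZVP//B3LYP-D3(BJ)/def2-SVP in the gas phase, in free energy (low modes after Grimme, 1 M), above the separated molecules.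

Now where the step leads. The step has a reaction energy of -28.1 kcal/mol at ωB97M-V/def2-TZVP//B3LYP-D3(BJ)/def2-SVP in the gas phase, in electronic energy, between the separate, relaxed molecules of the two sides. The blind forecast of -26.0 kcal/mol for the reaction energy in electronic energy between the separate, relaxed molecules of the two sides at ωB97M-V/def2-TZVP//B3LYP-D3(BJ)/def2-SVP in the gas phase lies 2.1 kcal/mol over the calculated value. The path ends with a reaction energy of -23.0 kcal/mol at ωB97M-V/def2-TZVP//B3LYP-D3(BJ)/def2-SVP in the gas phase, in electronic energy, between the minima at the two ends of the path. A second calculation gives a reaction energy of -16.1 kcal/mol at B3LYP-D3(BJ)/def2-SVP in the gas phase, in electronic energy, between the minima at the two ends of the path.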